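The bonds to be made in `C[N+:5](=[CH2:6])[N-:7]C(=O)C(F)(F)F.C=CC[CH:1]=[CH2:4]>>C=CC[C@H:1]1[N:7](C(=O)C(F)(F)F)[N:5](C)[CH2:6][CH2:4]1` are C6-C4 and N7-C1; C6-N5 and C4-C1 each drop to a single bond. As drawn, from left to right, this step is a 1,3-dipolar cycloaddition of an azomethine imine to an alkene. The azomethine imine `C[N+:5](=[CH2:6])[N-:7]C(=O)C(F)(F)F` is a chain of three atoms, C6, N5 and N7. N5 stands in the middle: it carries the formal positive charge and a methyl group, and it is double-bonded to C6 and single-bonded to N7. C6 is a methylene end with two hydrogens. N7 carries the formal negative charge and an acyl substituent, a carbonyl group whose carbon holds a trifluoromethyl group. The alkene partner `C=CC[CH:1]=[CH2:4]` is a chain of five carbons with a double bond at each end, and the labelled one is C4-C1. C4 is a terminal methylene carbon, and C1 bears one hydrogen and an allyl group. The pairing joins methylene end to methylene end, and the acylated nitrogen to the carbon with the allyl group. What is new in the product `C=CC[C@H:1]1[N:7](C(=O)C(F)(F)F)[N:5](C)[CH2:6][CH2:4]1` is a saturated five-membered ring in which the two nitrogens are neighbours and have no formal charge. N7 keeps its acyl substituent and N5 its methyl group, C6 and C4 are ring methylene carbons, and C1 is a stereocentre bearing the allyl group, one hydrogen, N7 and C4. On geometries from B3LYP-D3(BJ)/def2-SVP throughout: electronic energies in the gas phase, with barriers from the separated molecules. The transition state computed for this step is the endo one. Between B3LYP-D3(BJ)/def2-SVP and B3LYP-D3(BJ)/def2-TZVP this step's barrier moves by +5.0 kcal/mol: from 4.1 kcal/mol to 9.1 kcal/mol. In its class, 339 steps computed alike, the same change comes to +4.9 kcal/mol in the median and to between +3.8 kcal/mol and +6.1 kcal/mol in eight of ten: this step lies inside that span. On a next step computed alike the B3LYP-D3(BJ)/def2-SVP barrier and the class's median together estimate the barrier that B3LYP-D3(BJ)/def2-TZVP would give, allowance 1.2 kcal/mol: eight of ten or more of the steps counted came within the allowance. If nothing is added, this step's barrier at B3LYP-D3(BJ)/def2-SVP is 5.0 kcal/mol off the one at B3LYP-D3(BJ)/def2-TZVP; the sum comes to 9.0 kcal/mol with the median, 0.1 kcal/mol away: within the allowance. This step is itself among the 339 steps counted.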